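How high is the barrier of the step `C[C:7]([CH:3]=[CH2:6])=[CH2:1].C[C:8](C=O)=[CH2:9]>>C[C:7]1=[CH:3][CH2:6][CH2:9][C@@:8](C)(C=O)[CH2:1]1`, and which number carries that name?

In `[CH2:6]=[CH:3][C:7](=[CH2:1])C` a methyl group sits on C7, which is bonded to both C1 and C3, and C3 is bonded to C6. In `[CH2:9]=[C:8](C)C=O` C8 carries a methyl group and a formyl group and is double-bonded to C9. Two bonds form, C6-C9 and C1-C8, and they close a ring of six atoms. C3-C7 rises to a double bond, C6-C3 drops to a single bond, C7-C1 drops to a single bond and C9-C8 drops to a single bond.

The step drawn here, read from left to right, is a Diels-Alder reaction.

From these structures the forecaster reasoned that the aldehyde group would draw electron density out of the alkene and that the methyl group on C7 would push density into the diene. That pairing should make the step feasible. The forecaster thought that joining C8 to C1 would cost a little extra in the barrier compared with the other regiochemistry. Building a quaternary carbon at C8 should add to that cost. Exchanging two pi bonds for two sigma bonds should be strongly downhill. The new quaternary centre and the lost conjugation between the carbonyl group and the former double bond should temper that slightly.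

Unless something else is named, an energy here is an electronic energy at ωB97M-V/def2-TZVP on geometries from B3LYP-D3(BJ)/def2-SVP in the gas phase and a barrier is counted from the separated molecules. The calculation finds a barrier of 19.3 kcal/mol at ωB97M-V/def2-TZVP//B3LYP-D3(BJ)/def2-SVP in the gas phase, in electronic energy, above the separated molecules. The blind forecast of 22.5 kcal/mol for the barrier in electronic energy above the separated molecules at ωB97M-V/def2-TZVP//B3LYP-D3(BJ)/def2-SVP in the gas phase lies 3.2 kcal/mol over the calculated value.

Zero-point energy brings a barrier of 20.9 kcal/mol at ωB97M-V/def2-TZVP//B3LYP-D3(BJ)/def2-SVP in the gas phase, in electronic energy with zero-point energy, above the separated molecules. Enthalpy gives a barrier of 20.1 kcal/mol at ωB97M-V/def2-TZVP//B3LYP-D3(BJ)/def2-SVP in the gas phase, in enthalpy, above the separated molecules. Going from electronic energy to enthalpy at B3LYP-D3(BJ)/def2-SVP in the gas phase moves the barrier, counted from the separated molecules, by 0.8 kcal/mol: the two values count as about the same.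

Free energy, treated harmonically, comes out as a barrier of 34.0 kcal/mol at ωB97M-V/def2-TZVP//B3LYP-D3(BJ)/def2-SVP in the gas phase, in free energy (harmonic, 1 atm), above the separated molecules. Treating the low modes after Grimme gives a barrier of 34.4 kcal/mol at ωB97M-V/def2-TZVP//B3LYP-D3(BJ)/def2-SVP in the gas phase, in free energy (low modes after Grimme, 1 atm), above the separated molecules.

For dissolved molecules the standard state of a free energy is the reference concentration to which every species is referred, in place of a reference pressure. The harmonic treatment at that standard state gives a barrier of 32.1 kcal/mol at ωB97M-V/def2-TZVP//B3LYP-D3(BJ)/def2-SVP in the gas phase, in free energy (harmonic, 1 M), above the separated molecules. The low-mode treatment there gives a barrier of 32.5 kcal/mol at ωB97M-V/def2-TZVP//B3LYP-D3(BJ)/def2-SVP in the gas phase, in free energy (low modes after Grimme, 1 M), above the separated molecules.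

The path ends with a -36.6 kcal/mol reaction energy at B3LYP-D3(BJ)/def2-SVP in the gas phase, in electronic energy, between the minima at the two ends of the path. The geometries also yield a -39.0 kcal/mol reaction energy at ωB97M-V/def2-TZVP//B3LYP-D3(BJ)/def2-SVP in the gas phase, in electronic energy, between the minima at the two ends of the path. The relaxed molecules give a -43.5 kcal/mol reaction energy at ωB97M-V/def2-TZVP//B3LYP-D3(BJ)/def2-SVP in the gas phase, in electronic energy, between the separate, relaxed molecules of the two sides. The blind forecast of -39.0 kcal/mol for the reaction energy in electronic energy between the separate, relaxed molecules of the two sides at ωB97M-V/def2-TZVP//B3LYP-D3(BJ)/def2-SVP in the gas phase lies 4.5 kcal/mol over the calculated value.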